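The forecaster had the structures, the bonds that change, the level and the medium to work from; it had no number of the calculation, neither an energy nor a length. The step in front of it was this one: `C[C:2]1(C)[C:7](=O)[CH:6]=[C:5]1c1ccco1>>C[C:2](C)=[C:5](c1ccco1)[CH:6]=[C:7]=O`. The step drawn here, read from left to right, is an electrocyclic ring opening of a cyclobutenone to a vinylketene.

Read off the drawing, the four-membered ring of `C[C:2]1(C)[C:7](=O)[CH:6]=[C:5]1c1ccco1` consists of C2, C5, C6 and C7. C2 carries two methyl groups, C5 carries a furan ring, and C7 is the carbonyl carbon. C7-C2 breaks and the ring opens. C7-C6 rises to a double bond, C5-C2 rises to a double bond, and C6-C5 drops to a single bond. The drawn product `C[C:2](C)=[C:5]([CH:6]=[C:7]=O)c1ccco1` carries its ketene unit across C6, C7 and the oxygen.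

From these structures the forecaster expected the substituents to help the opening. It reasoned that the two methyl groups on C2 would weaken the breaking bond and would stabilise partial radical or cationic character there. It argued that the furan ring on C5 should donate into the pi system developing across C5 and C6 and should lower the barrier further. The forecaster concluded that the barrier should lie under that of the parent ring. The forecaster expected the breaking bond at the transition state to be stretched but short of separation. It judged the transition state central. It reasoned that the reorganisation of the pi system and the conrotatory twist should be about midway at that distance.

Now the calculation. Taken from end to end, the path runs in one stage. What follows is free energy (harmonic, 1 M) at ωB97M-V/def2-TZVP on geometries from B3LYP-D3(BJ)/def2-SVP in the gas phase wherever nothing else is named, with each barrier counted from the minimum at the reactant end of the path. For this opening the calculation gives a barrier in free energy (harmonic, 1 M) above the minimum at the reactant end of the path at ωB97M-V/def2-TZVP//B3LYP-D3(BJ)/def2-SVP in the gas phase that comes to 29.7 kcal/mol. The blind forecast of 25.0 kcal/mol for the barrier in free energy (harmonic, 1 M) above the minimum at the reactant end of the path at ωB97M-V/def2-TZVP//B3LYP-D3(BJ)/def2-SVP in the gas phase lies 4.7 kcal/mol under the calculated value. The step as a whole carries a 1.9 kcal/mol reaction energy in free energy (harmonic, 1 M) between the minima at the two ends of the path at ωB97M-V/def2-TZVP//B3LYP-D3(BJ)/def2-SVP in the gas phase.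

The next question is the breaking bond. The computed geometry has C7-C2 measuring 1.57 Å at the reactant end of the path and C7-C2 measuring 2.13 Å at the transition state. The forecast of 2.10 Å for C7-C2 is 0.03 Å shorter than the calculated value and counts as a hit.

What remains is how far the bonds have come at that point. By bond order is meant the Wiberg bond order in the IAO basis, by charge the IAO charge, at B3LYP-D3(BJ)/def2-SVP. The optimised structure has C7-C2 with a bond order of 0.39 at the transition state, and C7-C2 has covered 59% of the way to its product bond order. Among the bonds that change in order, the same structure has C7-C6 with a bond order of 1.38, C5-C2 with a bond order of 1.26 and C6-C5 with a bond order of 1.30. On where the saddle point lies along the path, the blind forecast that the transition state would be central holds: this is a central transition state.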